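Student: What does this rearrangement ask of the molecule, and how high is its barrier from one level of theory to the next?

Begin with the bonds. In `C[O:6][C@@H:4](N)[C@H:1]1C[O:5]1` the carbon C4 carries an amino group and the methoxy oxygen O6, and it is joined to C1, which is one corner of a three-membered ring closed by O5. In `C[O:6][C@H:1]1C[O:5][C@@H:4]1N` the two oxygens have changed places. C4-O5 forms and C1-O6 forms; C4-O6 breaks and C1-O5 breaks. The bond between the two carbons stays as it was throughout. O5 remains attached to its methylene carbon, so the small ring takes in C4 and the drawn product holds a four-membered ring, now with the methoxy group on C1.

At the saddle point the reacting atoms C1, C4, O5 and O6 form a ring of four atoms: each oxygen is passing from one carbon to the neighbouring one.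

What remains open are questions that the drawing leaves unanswered. How high is the climb to this saddle point? How far does the number depend on the level at which the energy is evaluated? For that we need a convention: barriers are counted from the minimum at the reactant end of the path; unless something else is named they are given in electronic energy, in the gas phase, at B3LYP-D3(BJ)/def2-SVP. The saddle point and the minima on both sides were optimised at B3LYP-D3(BJ)/def2-SVP, and every other level is a single point on those structures.

Take the shifts ahead of the barriers themselves, starting with the same level stripped of its dispersion correction. The comparison says that at B3LYP-D3(BJ)/def2-SVP, in electronic energy, the D3(BJ) dispersion term moves the barrier, counted from the minimum at the reactant end of the path, by 0.5 kcal/mol, which counts as about the same. Next comes the change of level proper: in electronic energy in the gas phase, the change from B3LYP-D3(BJ)/def2-SVP to ωB97M-V/def2-TZVP//B3LYP-D3(BJ)/def2-SVP raises the barrier, counted from the minimum at the reactant end of the path, by 5.5 kcal/mol.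

Now the barriers, in that order of levels: keeping the structures of the saddle point and of the minima on both sides as B3LYP-D3(BJ)/def2-SVP gave them, the barrier in electronic energy above the minimum at the reactant end of the path in the gas phase is 55.2 kcal/mol at B3LYP-D3(BJ)/def2-SVP, 55.7 kcal/mol at B3LYP/def2-SVP and 60.7 kcal/mol at ωB97M-V/def2-TZVP.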